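`C[CH:7]=[N+:8]=[N-:5].FC(F)(F)[C:2]#[C:9]C(F)(F)F>>C[C@@H:7]1[N:8]=[N:5][C:9](C(F)(F)F)=[C:2]1C(F)(F)F`

`c1ccc([CH:7]=[N+:8]=[N-:5])cc1.FC(F)(F)[C:2]#[C:9]C(F)(F)F>>FC(F)(F)[C:2]1=[C:9](C(F)(F)F)[N:5]=[N:8][C@H:7]1c1ccccc1`

Each of the two reactions drawn here, read from left to right, is a 1,3-dipolar cycloaddition of a diazo compound to an alkyne.

Both reactions share the alkyne and the diazo unit. The alkyne has a triple bond between C2 and C9, and each of these two carbons carries a trifluoromethyl group. The diazo unit is a chain of three atoms, drawn with a double bond C7-N8 and a double bond N8-N5; the middle nitrogen N8 has a positive formal charge and the end nitrogen N5 a negative one. C7 also carries one hydrogen. Two bonds form in each reaction, C7-C2 and N5-C9, and no bond breaks. C7-N8 drops to a single bond, and the triple bond C2-C9 becomes a double bond. One group differs between the two reactions. In the methyl member, the reaction drawn at the top, the diazo compound is diazoethane and C7 bears a methyl group. In the phenyl member, the diazo compound is phenyldiazomethane and C7 bears a phenyl ring. This group is attached directly to C7, an atom that gains a bond, and it is the only difference between the two diazo compounds. Each product is a five-membered ring of C7, N8, N5, C9 and C2, with double bonds N8-N5 and C2-C9 and no formal charges. A trifluoromethyl group stands on each of C2 and C9, while C7 holds the hydrogen and the methyl group or phenyl ring.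

A barrier means, for both members, the height above the separated molecules; each structure is the one optimised at B3LYP-D3(BJ)/def2-SVP, whatever the level of its energy; at 1.0 kcal/mol or less a gap counts as too close to call; the numbers compared are electronic energies in the gas phase.

At M06-2X/def2-TZVP the calculation gives 3.5 kcal/mol for the methyl member and 6.9 kcal/mol for the phenyl member; the gap is 3.4 kcal/mol, and the lower barrier is the methyl member's.

At ωB97M-V/def2-TZVP one finds a barrier of 2.8 kcal/mol for the methyl member and of 5.2 kcal/mol for the phenyl member; between the two lies a gap of 2.4 kcal/mol, the methyl member being the lower.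

The barriers move by -0.7 kcal/mol for the methyl member and by -1.7 kcal/mol for the phenyl member between M06-2X/def2-TZVP and ωB97M-V/def2-TZVP; the gap, the phenyl member's barrier less the methyl member's, goes from +3.4 kcal/mol to +2.4 kcal/mol: a move of 1.0 kcal/mol.

Taking the counted pairs of the class together, 412 pairs of 386 reactions, the sizes of the moves have these medians: 1.7 kcal/mol for a barrier, 0.2 kcal/mol for a gap; for eight of ten gaps the move is 0.5 kcal/mol or less; of the 314 pairs whose gap is called at M06-2X/def2-TZVP, the order at ωB97M-V/def2-TZVP is the same in 297, the reverse in none and too close to call in 17; the count takes in this pair too.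

With a further pair of the class in view, the gap at M06-2X/def2-TZVP stands for the gap at ωB97M-V/def2-TZVP, give or take 0.5 kcal/mol in eight cases of ten; a barrier by itself moves by 1.7 kcal/mol in the median, at least twice as far as a gap (0.2 kcal/mol); the 0.5 kcal/mol comes from the spread of the gaps' moves and says nothing of the error of either level.

This pair's gap moves by 1.0 kcal/mol, beyond the allowance of 0.5 kcal/mol; and the order stands: the lower barrier is the methyl member's at M06-2X/def2-TZVP and at ωB97M-V/def2-TZVP.

How often such an estimate holds was counted on some computed cases of the class; for further cases it may hold less often.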